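`O=[C:6]=[CH:2]Cl.CC(C(C)C)=[C:8]=[O:1]`

What does "the barrier" of this step amount to, once the kind of energy and the starting point of the count are named? Chlorine and hydrogen sit on C2, which stands next to C6, and C6 carries its oxygen by a double bond. In the other ketene, C8 holds O1 by a double bond and stands next to a carbon with a methyl and an isopropyl group. The reaction as drawn is `O=[C:6]=[CH:2]Cl.CC(C(C)C)=[C:8]=[O:1]>>C/C(C(C)C)=[C:8]1\[C@H:2](Cl)[C:6](=O)[O:1]1`. As drawn, from left to right, this step is a [2+2] cycloaddition of two ketenes to a 4-alkylidene beta-lactone (the diketene type). C2-C8 forms, C6-O1 forms, C2-C6 drops to a single bond, and C8-O1 drops to a single bond. The product as drawn holds a four-membered ring.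

How high is the barrier of this step, how far does the number move from one kind of energy to the next, and what happens when the zero of the count moves? Barriers are counted from the separated molecules; unless something else is named they are given in electronic energy, in the gas phase, at ωB97M-V/def2-TZVP//B3LYP-D3(BJ)/def2-SVP. The calculation gives a barrier of 19.9 kcal/mol in electronic energy above the separated molecules at ωB97M-V/def2-TZVP//B3LYP-D3(BJ)/def2-SVP in the gas phase.

Zero-point energy comes in next, and the step then has a barrier of 20.8 kcal/mol in electronic energy with zero-point energy above the separated molecules at ωB97M-V/def2-TZVP//B3LYP-D3(BJ)/def2-SVP in the gas phase. The enthalpy of activation is the enthalpy of the saddle point minus that of the starting point, with zero-point energy and thermal terms included. For this step the enthalpy of activation stands at a barrier of 20.4 kcal/mol in enthalpy above the separated molecules at ωB97M-V/def2-TZVP//B3LYP-D3(BJ)/def2-SVP in the gas phase. What about free energy? Going from electronic energy to free energy (harmonic, 1 atm) at B3LYP-D3(BJ)/def2-SVP in the gas phase raises the barrier, counted from the separated molecules, by 13.4 kcal/mol. The saddle point then stands at a barrier of 33.3 kcal/mol in free energy (harmonic, 1 atm) above the separated molecules at ωB97M-V/def2-TZVP//B3LYP-D3(BJ)/def2-SVP in the gas phase. A separate treatment of the low modes brings a barrier of 34.1 kcal/mol in free energy (low modes after Grimme, 1 atm) above the separated molecules at ωB97M-V/def2-TZVP//B3LYP-D3(BJ)/def2-SVP in the gas phase. A change of standard state brings a barrier of 31.4 kcal/mol in free energy (harmonic, 1 M) above the separated molecules at ωB97M-V/def2-TZVP//B3LYP-D3(BJ)/def2-SVP in the gas phase, and with the low modes treated separately the step has a barrier of 32.2 kcal/mol in free energy (low modes after Grimme, 1 M) above the separated molecules at ωB97M-V/def2-TZVP//B3LYP-D3(BJ)/def2-SVP in the gas phase.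

From where is the barrier counted? The two partners also form a complex, and that minimum is a starting point of its own. Counted from there, the calculation has a barrier of 23.5 kcal/mol in electronic energy above the complex of the two partners at ωB97M-V/def2-TZVP//B3LYP-D3(BJ)/def2-SVP in the gas phase. The same zero carries a barrier of 26.7 kcal/mol in free energy (harmonic, 1 M) above the complex of the two partners at ωB97M-V/def2-TZVP//B3LYP-D3(BJ)/def2-SVP in the gas phase. As for the distance between the two zeros, counted from the complex of the two partners the barrier in electronic energy at B3LYP-D3(BJ)/def2-SVP in the gas phase is 6.0 kcal/mol higher than counted from the separated molecules. The depth of the complex is no sharp number here: in a double-zeta basis close partners borrow each other's basis functions, and that lowers both the complex and the transition state by a few kcal/mol against the separated molecules.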